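In `CC([N:9]=[CH2:1])[CH:5]=[C:7]=[CH2:4]>>C[C@@H]1[N+:9](=[CH2:1])[C:7](=[CH2:4])[CH-:5]1` the bond to be made is N9-C7, and C5-C7 drops to a single bond. A carbon-nitrogen bond forms and a carbon-carbon double bond becomes a single bond: this pattern the step shares with the other members of its class, steps that start from one molecule, all from a public data set, all recomputed at one level. For the class it counts which bonds change and which of them share an atom, nothing else in the molecule; no member has more than 10 non-hydrogen atoms. The reactant, `[CH2:4]=[C:7]=[CH:5]C(C)[N:9]=[CH2:1]`, is a single open chain built round one saturated carbon, which carries a methyl group, a hydrogen, the nitrogen N9 and the carbon C5. N9 is the nitrogen of an imine: it has no hydrogen and no formal charge, and a double bond joins it to C1, a methylene end. C5 is the inner terminus of an allene and carries one hydrogen. Its double bond runs to C7, the central allene carbon, which has no hydrogen and is doubly bonded in turn to C4, the outer methylene end. Along the chain, N9 and C7 stand apart by two atoms, the saturated carbon and C5, and the reactant holds no ring. The new bond N9-C7 closes a four-membered ring in the product, `[CH2:4]=[C:7]1[CH-:5][C@H](C)[N+:9]1=[CH2:1]`, made up of N9, C7, C5 and the saturated carbon. In that ring N9 bears a formal positive charge and a double bond to C1. C7 bears a double bond to C4, which stands outside the ring. C5 bears one hydrogen and a formal negative charge. B3LYP-D3(BJ)/def2-SVP for energies, geometries and harmonic frequencies alike, an ideal gas at 298.15 K and 1 atm; in this class one molecule passes through the saddle point, and barriers count from the minimum at the reactant end of the path. To the electronic barrier are added the changes in zero-point energy and thermal enthalpy and the entropy term, which is minus the temperature times the change in entropy. This step's barrier goes from 43.4 kcal/mol in electronic energy to 43.3 kcal/mol in free energy: by -0.1 kcal/mol. Four in five of 77 counted steps of the class show a correction from -2.6 kcal/mol to 0.0 kcal/mol, median -1.3 kcal/mol; this step's correction lies inside that range. A margin of 1.3 kcal/mol around the electronic barrier less 1.3 kcal/mol took in at least four in five of these steps: keep it for a further step. 43.4 kcal/mol less 1.3 kcal/mol leaves 42.1 kcal/mol; computed: 43.3 kcal/mol; the gap, 1.2 kcal/mol, lies inside the margin.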